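`C[C:6]([CH:7]=[CH2:5])=[CH2:8].N#C[C:1]#[CH:2]`

What stays the same in both reactions? The alkyne `[CH:2]#[C:1]C#N` stays, with the cyano group on C1 and a hydrogen on C2. The four-carbon chain C5, C7, C6, C8 stays, and so do the two bonds that must form. The methyl member is drawn as `C[C:6]([CH:7]=[CH2:5])=[CH2:8].N#C[C:1]#[CH:2]>>C[C:6]1=[CH:7][CH2:5][CH:2]=[C:1](C#N)[CH2:8]1`. C5-C2 and C8-C1 form in the same step. The product `CC1=CCC=C(C#N)C1` holds a six-membered ring.

Only the group on C6 differs: a methyl group in `[CH2:5]=[CH:7][C:6](=[CH2:8])C` and an acetoxy group in `[CH2:5]=[CH:7][C:6](=[CH2:8])OC(C)=O`. C6 is the end of neither new bond. It is bonded directly to C8, a reacting atom, and stands two bonds from C5 by way of C7. The group therefore sits next to a reacting atom, and the oxygen of the acetoxy group takes the place of the methyl carbon on C6.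

A sceptic wants three things established here. Does this swap touch the barrier at all? Does it touch C8-C1, the new bond beside it? Does it touch C5-C2?

The energies need a convention: what follows is electronic energy at ωB97M-V/def2-TZVP on geometries from B3LYP-D3(BJ)/def2-SVP in the gas phase, with each barrier counted from the separated molecules, wherever nothing else is named. In the calculation, from the methyl member to the acetoxy member the barrier in electronic energy above the separated molecules at ωB97M-V/def2-TZVP//B3LYP-D3(BJ)/def2-SVP in the gas phase goes down by 1.4 kcal/mol, from 20.0 kcal/mol to 18.6 kcal/mol.

That settles the first question, and the bonds still have to be examined one at a time. For those, bond orders are Wiberg bond orders in the IAO basis, at B3LYP-D3(BJ)/def2-SVP. The group stands on C6, bonded to C8. The bond to ask about next is C8-C1, with C5-C2 beside it. How long are they at each transition state? In the optimised structures, C8-C1 at the transition state of the methyl member, 2.51 Å, is longer than C5-C2, 2.13 Å, and C5-C2 at the transition state of the acetoxy member, 2.13 Å, is shorter than C8-C1, 2.50 Å.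

Distance alone leaves the progress of each bond open. Which of the two new bonds has come further in each member? Here, at the transition state of the methyl member, C5-C2 is further along than C8-C1, and C5-C2 is further along than C8-C1 at the transition state of the acetoxy member.

And when the two members are set side by side? On these measures, the two members are about the same in the C5-C2 distance, the C8-C1 distance, the share of its change in bond order that C5-C2 has made and the share of its change in bond order that C8-C1 has made, all at the transition state.

Where on the path do these structures stand? The calculation places them plainly: the transition state is early in both members.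

Where does each step end? The methyl member comes to a reaction energy of -69.0 kcal/mol in electronic energy between the separate, relaxed molecules of the two sides at ωB97M-V/def2-TZVP//B3LYP-D3(BJ)/def2-SVP in the gas phase for the methyl member. The acetoxy member comes to a reaction energy of -70.0 kcal/mol in electronic energy between the separate, relaxed molecules of the two sides at ωB97M-V/def2-TZVP//B3LYP-D3(BJ)/def2-SVP in the gas phase for the acetoxy member.

One more thing has to be known: how far does the gap between the two barriers hang on the method? As computed, the barrier in electronic energy above the separated molecules at B3LYP-D3(BJ)/def2-SVP in the gas phase for the methyl member, 13.8 kcal/mol, and that for the acetoxy member, 13.7 kcal/mol, are about the same.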